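The question is which bonds change in the step `CC(C)(C)O[C:4](=[CH2:6])[N-:2][N+:5]#[C:1]C>>CC(C)(C)O[C:4]1=[N:2][N:5]=[C:1](C)[CH2:6]1`, and what barrier the calculation gives for it.

Start with the groups at the reacting atoms. In the reactant `[CH2:6]=[C:4]([N-:2][N+:5]#[C:1]C)OC(C)(C)C`, C4 carries a tert-butoxy group through its oxygen and is joined to the methylene carbon C6 by a double bond. The third neighbour of C4 is N2, which bears the formal negative charge. N2 is joined to N5, which bears the formal positive charge, and N5 is joined to C1 by a triple bond. C1 carries a methyl group. The five atoms C6, C4, N2, N5 and C1 thus make up an open chain with a carbon at each end: C6 is bonded to C4 and two hydrogens, and C1 is bonded to N5 and the methyl carbon.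

As drawn, from left to right, this step is a 1,5-electrocyclisation of an N-vinyl nitrile imine.

One bond forms: C1-C6 is new, and it joins the two ends of the chain. C4-C6 drops to a single bond, and N2-C4 rises to a double bond. C1-N5 is drawn as a triple bond in the reactant and as a double bond in the product. N2-N5 is drawn single on both sides.

The product `C[C:1]1=[N:5][N:2]=[C:4](OC(C)(C)C)[CH2:6]1` is a five-membered ring with no formal charges and two carbon-nitrogen double bonds, and C6 now stands in it as a ring methylene between C1 and C4.

Gas phase, electronic energies, barriers from the reactant at its lowest located minimum; the geometries come from B3LYP-D3(BJ)/def2-SVP.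

+0.1 kcal/mol: by so much this step's barrier moves from B3LYP/def2-SVP, 14.2 kcal/mol, to B3LYP-D3(BJ)/def2-SVP, 14.3 kcal/mol.

Among the 100 steps of its class computed alike the median move is -1.5 kcal/mol; between -2.0 kcal/mol and -0.7 kcal/mol lie eight of ten: this step lies over the upper end of that span.

The barrier at B3LYP/def2-SVP with the class's median added came within 0.8 kcal/mol of the barrier at B3LYP-D3(BJ)/def2-SVP in eight of ten or more of these steps: allow for as much on a next step of the class.

For this step the sum did not come within the allowance: 12.7 kcal/mol, 1.6 kcal/mol from its barrier at B3LYP-D3(BJ)/def2-SVP; without the median added the miss is 0.1 kcal/mol; this step is itself among the 100 steps counted.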